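Shown `C[Se@:9](=[O:6])[C:8](C)(C)[CH2:7]CC1CC1>>C[Se:9][OH:6].C[C:8](C)=[CH:7]CC1CC1`, the forecaster thought of one motion: the oxygen of the selenoxide group would reach back for a hydrogen as the carbon-selenium bond let go. As drawn, from left to right, this step is a selenoxide syn elimination.

What has to be known before anything can be judged? To begin with, which atoms take part. Se9 holds a methyl group and O6, and it is bonded to C8. C8 bears two methyl groups, and its neighbour C7 holds H7 beside a cyclopropylmethyl arm. H7-O6 forms, H7-C7 breaks and C8-Se9 breaks, while C7-C8 rises to a double bond and Se9-O6 drops to a single bond.

Where should the transition state stand on that route? The forecaster pictured a central transition state with the carbon-selenium bond stretched and still present. It expected H7 to have moved some way from C7 toward O6. The forecaster thought the two hydrogen distances should nearly match, with H7 still leaning slightly toward C7.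

And how hard should the step be? The forecaster reasoned that the tertiary center C8 would hold selenium by a long, weak bond. It expected the new trisubstituted double bond to gain stabilization from the arm on C7. The forecaster argued that O6 would be a strong internal acceptor for H7. The cyclopropane ring was expected to act as an ordinary alkyl substituent. The forecaster concluded that the barrier would be low.

Each of these claims needs its own number, and the distances are the plainest place to start. How far must the hydrogen travel to reach O6? The computed path closes with H7-O6 at 0.98 Å at the product end of the path, and on the way it passes through H7-O6 at 1.35 Å at the transition state. The forecast of 1.33 Å for H7-O6 came out 0.02 Å too short, which counts as a hit.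

What of the bond that the hydrogen leaves? The path opens with H7-C7 at 1.10 Å at the reactant end of the path and reaches H7-C7 at 1.27 Å at the transition state. The forecast of 1.32 Å for H7-C7 came out 0.05 Å too long, which counts as a hit.

The third bond still needs an answer. The carbon-selenium distance starts from C8-Se9 at 2.07 Å at the reactant end of the path and comes to C8-Se9 at 2.59 Å at the transition state. One torsion completes the geometry, and the optimised structure has an angle H7-C7-C8-Se9 of 10° at the transition state.

A distance by itself leaves open how much bonding remains at each site, so a second measure is needed. Bond orders are Wiberg bond orders in the IAO basis and charges are IAO charges, at B3LYP-D3(BJ)/def2-SVP. The hydrogen stands between an H7-O6 bond order of 0.35 at the transition state and an H7-C7 bond order of 0.54. Among the heavy atoms the calculation has a C8-Se9 bond order of 0.38 and a C7-C8 bond order of 1.28.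

How far has each bond come on its own scale? For the hydrogen, H7-O6 stands at 42% of its change in bond order, and H7-C7 stands at 44% of its change in bond order. For the selenium end, C8-Se9 stands at 51% of its change in bond order. Do the hydrogen's departure and its arrival keep pace? Along the path H7-C7 and H7-O6 change together, and H7-C7 and H7-O6 are about equally far along at the transition state. Over the whole step, the three forming and breaking bonds have made 46% of their change in bond order on average at the transition state, with a synchronicity of 0.94 at the transition state. Is there a resting point anywhere along the way? The path runs in one stage. On where the saddle point lies, the blind forecast that the transition state would be central holds: the saddle point is central.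

How is charge shared out along the route? Selenium opens with a charge of 1.03 e on Se9 at the reactant end of the path and stands at a charge of 0.65 e on Se9 at the transition state. The carbon that it leaves goes from a charge of -0.07 e on C8 at the reactant end of the path to a charge of 0.07 e on C8 at the transition state. The travelling hydrogen has a charge of 0.14 e on H7 at the reactant end of the path and then a charge of 0.22 e on H7 at the transition state.

That leaves the question of cost, and energies need a convention. What follows is electronic energy at ωB97M-V/def2-TZVP on geometries from B3LYP-D3(BJ)/def2-SVP in the gas phase, with each barrier counted from the reactant at its lowest located minimum, wherever nothing else is named. What does the whole step cost from start to finish? The calculation arrives at a 0.4 kcal/mol reaction energy between the separate, relaxed molecules of the two sides, in electronic energy at ωB97M-V/def2-TZVP//B3LYP-D3(BJ)/def2-SVP in the gas phase. And how high is the climb on the way there? It comes out as a barrier of 24.4 kcal/mol above the reactant at its lowest located minimum, in electronic energy at ωB97M-V/def2-TZVP//B3LYP-D3(BJ)/def2-SVP in the gas phase. The blind forecast of 17.0 kcal/mol for the barrier in electronic energy above the reactant at its lowest located minimum at ωB97M-V/def2-TZVP//B3LYP-D3(BJ)/def2-SVP in the gas phase came out 7.4 kcal/mol too low.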